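`CN(C)C(=O)C[N+:5]([B-:9](F)(F)[CH2:4][CH:2]=[CH2:6])=[CH2:7]`

Start with the ring of six atoms in which the bonds change: B9, C4, C2, C6, C7 and N5. The step as drawn is `CN(C)C(=O)C[N+:5]([B-:9](F)(F)[CH2:4][CH:2]=[CH2:6])=[CH2:7]>>CN(C)C(=O)C[N:5]([B:9](F)F)[CH2:7][CH2:6][CH:2]=[CH2:4]`. Read the left side with me. B9 carries two fluorine atoms and the formal minus charge, and it holds C4 of a three-carbon chain that ends in the double bond C6-C2. N5 carries the formal plus charge, the side chain with the dimethylamide group, and a double bond to C7. Now the right side. What has happened to the ring? C6-C7 forms and C4-B9 breaks. C6-C2 drops to a single bond, C2-C4 rises to a double bond, and N5-C7 drops to a single bond. Both formal charges are gone. The step drawn here, read from left to right, is a transfer of the allyl group from boron to the imine carbon within the adduct of an allylborane with an imine, over a ring of six, giving an aminoborane. In the optimised transition state, these six atoms lie in a boat.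

How high is the barrier of this step? Is that one number, or several, and what separates them?

The level is ωB97M-V/def2-TZVP//B3LYP-D3(BJ)/def2-SVP in the gas phase, the energies are given in electronic energy and a barrier is counted from the reactant at its lowest located minimum, unless something else is named. Begin with the bare electronic energy: the step shows a barrier of 14.3 kcal/mol at ωB97M-V/def2-TZVP//B3LYP-D3(BJ)/def2-SVP in the gas phase, in electronic energy, above the reactant at its lowest located minimum. Now bring in the zero-point energy, and you read a barrier of 14.3 kcal/mol at ωB97M-V/def2-TZVP//B3LYP-D3(BJ)/def2-SVP in the gas phase, in electronic energy with zero-point energy, above the reactant at its lowest located minimum.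

What is the enthalpy of activation? It is the heat that must go in, at constant pressure, to carry the reactant to the transition state. For this step, the calculation has a barrier of 13.6 kcal/mol at ωB97M-V/def2-TZVP//B3LYP-D3(BJ)/def2-SVP in the gas phase, in enthalpy, above the reactant at its lowest located minimum.

Free energy comes next, with a barrier of 15.2 kcal/mol at ωB97M-V/def2-TZVP//B3LYP-D3(BJ)/def2-SVP in the gas phase, in free energy (harmonic, 1 atm), above the reactant at its lowest located minimum. Then the treatment of the low modes: here you read a barrier of 15.0 kcal/mol at ωB97M-V/def2-TZVP//B3LYP-D3(BJ)/def2-SVP in the gas phase, in free energy (low modes after Grimme, 1 atm), above the reactant at its lowest located minimum. Now the standard state, which brings a barrier of 15.2 kcal/mol at ωB97M-V/def2-TZVP//B3LYP-D3(BJ)/def2-SVP in the gas phase, in free energy (harmonic, 1 M), above the reactant at its lowest located minimum. With the low modes treated after Grimme, the entry is a barrier of 15.0 kcal/mol at ωB97M-V/def2-TZVP//B3LYP-D3(BJ)/def2-SVP in the gas phase, in free energy (low modes after Grimme, 1 M), above the reactant at its lowest located minimum.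

From where do you count? Every value so far starts at the reactant at its lowest located minimum. The minimum at the reactant end of the path is a starting point of its own. Counted from that point, the step has a barrier of 12.6 kcal/mol at ωB97M-V/def2-TZVP//B3LYP-D3(BJ)/def2-SVP in the gas phase, in electronic energy, above the minimum at the reactant end of the path.

Where does the step lead? The step has a reaction energy of -25.2 kcal/mol at B3LYP-D3(BJ)/def2-SVP in the gas phase, in electronic energy, between the minima at the two ends of the path. It also has a reaction energy of -26.3 kcal/mol at ωB97M-V/def2-TZVP//B3LYP-D3(BJ)/def2-SVP in the gas phase, in electronic energy, between the minima at the two ends of the path.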